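`COC[C:8](=[CH2:4])[CH2:1][N:5]=[N+:7]=[N-:6]`

Look at what is drawn before you think about any energy. C8 is the central carbon of an allyl unit and carries a methoxymethyl group. C1 is a methylene that bears the azide through N5, and C4 is the terminal methylene, joined to C8 by the double bond. Within the azide, N7 is the middle nitrogen and N6 the terminal one. Here is the reaction: `COC[C:8](=[CH2:4])[CH2:1][N:5]=[N+:7]=[N-:6]>>COC[C:8]([CH2:4][N:6]=[N+:7]=[N-:5])=[CH2:1]`. What has to change? The N6-C4 bond forms and the N5-C1 bond breaks. C1-C8 rises to a double bond, and C8-C4 drops to a single bond.

As drawn, from left to right, this step is a [3,3]-sigmatropic shift of an allylic azide (Winstein rearrangement). The molecules on the two sides of this step are the same, though atoms have changed places: the step is degenerate.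

So how high is the barrier of this one saddle point? Does its number move when you change the kind of energy, the method or the medium, and in which direction? Let us take these questions in turn.

The level is ωB97M-V/def2-TZVP//B3LYP-D3(BJ)/def2-SVP in the gas phase, the energies are given in electronic energy and a barrier is counted from the reactant at its lowest located minimum, unless something else is named. Start with the bare electronic energy: the calculation gives a 28.1 kcal/mol barrier above the reactant at its lowest located minimum, in electronic energy at ωB97M-V/def2-TZVP//B3LYP-D3(BJ)/def2-SVP in the gas phase.

Now take the next term. Zero-point energy is the vibrational energy that a molecule keeps even in its lowest quantum state. With that term included, you arrive at a 26.9 kcal/mol barrier above the reactant at its lowest located minimum, in electronic energy with zero-point energy at ωB97M-V/def2-TZVP//B3LYP-D3(BJ)/def2-SVP in the gas phase. What about enthalpy? The step shows a 26.5 kcal/mol barrier above the reactant at its lowest located minimum, in enthalpy at ωB97M-V/def2-TZVP//B3LYP-D3(BJ)/def2-SVP in the gas phase. And free energy? Here you find a 28.2 kcal/mol barrier above the reactant at its lowest located minimum, in free energy (harmonic, 1 atm) at ωB97M-V/def2-TZVP//B3LYP-D3(BJ)/def2-SVP in the gas phase. Change the treatment of the low modes and you get a 27.6 kcal/mol barrier above the reactant at its lowest located minimum, in free energy (low modes after Grimme, 1 atm) at ωB97M-V/def2-TZVP//B3LYP-D3(BJ)/def2-SVP in the gas phase. For the other standard state, you have a 28.2 kcal/mol barrier above the reactant at its lowest located minimum, in free energy (harmonic, 1 M) at ωB97M-V/def2-TZVP//B3LYP-D3(BJ)/def2-SVP in the gas phase and a 27.6 kcal/mol barrier above the reactant at its lowest located minimum, in free energy (low modes after Grimme, 1 M) at ωB97M-V/def2-TZVP//B3LYP-D3(BJ)/def2-SVP in the gas phase.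

What if you keep the structures and change the method? Level after level on the same structures (the saddle point and the minima on both sides, from B3LYP-D3(BJ)/def2-SVP), the barrier in electronic energy above the reactant at its lowest located minimum in the gas phase reads 25.5 kcal/mol at B3LYP-D3(BJ)/def2-SVP, 22.4 kcal/mol at B3LYP-D3(BJ)/6-31G(d), 29.8 kcal/mol at ωB97X-D/def2-TZVP and 28.1 kcal/mol at ωB97M-V/def2-TZVP. How does each compare with the level that supplied the geometry? In the first comparison, set against B3LYP-D3(BJ)/def2-SVP, B3LYP-D3(BJ)/6-31G(d)//B3LYP-D3(BJ)/def2-SVP lowers the barrier, counted from the reactant at its lowest located minimum, by 3.1 kcal/mol; both barriers are in electronic energy in the gas phase. In the second, set against B3LYP-D3(BJ)/def2-SVP, ωB97X-D/def2-TZVP//B3LYP-D3(BJ)/def2-SVP raises the barrier, counted from the reactant at its lowest located minimum, by 4.3 kcal/mol; both barriers are in electronic energy in the gas phase.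

Last comes the medium. What does a continuum around the molecule do to the barrier? Going from the gas phase to a conductor-like polarizable continuum model of acetonitrile at B3LYP-D3(BJ)/def2-SVP, in electronic energy, lowers the barrier, counted from the reactant at its lowest located minimum, by 1.3 kcal/mol, and going from the gas phase to the SMD (solvation model based on density) continuum model of acetonitrile at B3LYP-D3(BJ)/def2-SVP, in electronic energy, lowers the barrier, counted from the reactant at its lowest located minimum, by 1.7 kcal/mol. For the other solvent, going from the gas phase to a conductor-like polarizable continuum model of toluene at B3LYP-D3(BJ)/def2-SVP, in electronic energy, moves the barrier, counted from the reactant at its lowest located minimum, by 0.7 kcal/mol: the two values count as about the same. With its second model, going from the gas phase to the SMD (solvation model based on density) continuum model of toluene at B3LYP-D3(BJ)/def2-SVP, in electronic energy, moves the barrier, counted from the reactant at its lowest located minimum, by 1.0 kcal/mol: the two values count as about the same.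

And where does the step lead? The step shows a 0.8 kcal/mol reaction energy between the minima at the two ends of the path, in electronic energy at ωB97M-V/def2-TZVP//B3LYP-D3(BJ)/def2-SVP in the gas phase. It also has a 0.7 kcal/mol reaction energy between the minima at the two ends of the path, in electronic energy at B3LYP-D3(BJ)/def2-SVP in the gas phase.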